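The forecaster's first thought on seeing `C[C:2](=O)[O:3][CH:6]=[CH2:5]` and `C[C:2](=O)[CH2:5][CH:6]=[O:3]` was that the acetyl group would shift from the ester oxygen to the end carbon of the vinyl group. What the drawings show is plain enough. In the reactant, C2 is the carbonyl carbon of the acetyl group and is bonded to O3; O3 is bonded to C6, and C6 is double-bonded to C5, the methylene end. In the product, C2 is bonded to C5, and C6 has become an aldehyde carbon double-bonded to O3. So C2-O3 breaks and C2-C5 forms, while C5-C6 drops to a single bond and C6-O3 rises to a double bond. The reacting atoms C2, O3, C6 and C5 make a ring of four atoms at the transition state.

The forecaster reasoned that the migrating carbon would have to keep partial bonding to both O3 and C5 in so small a ring. It thought the orbital arrangement of such a four-centre shift unfavourable, and it thought the carbonyl oxygen on C2 could give only weak help by taking up electron density. The forecaster judged that the methyl group on C2 would do next to nothing for the barrier. It reasoned that O3 should make C5 somewhat nucleophilic, which it thought would assist the new carbon-carbon bond without bringing the barrier down much. The cost of the step was therefore expected to be high. For the geometry, the forecaster pictured the forming carbon-carbon bond as still long and the breaking carbon-oxygen bond as clearly stretched. The forecaster argued that the small ring would force making and breaking to stand at like stages, so it guessed a central transition state.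

The energies at B97-D3/def2-mSVP are electronic energies in the gas phase, each side as the set optimised it: the energies and the saddle point come from the data set of Grambow, Pattanaik and Green, which checked that the motion of the imaginary mode fits the bonds that change and reports no path followed down from the saddle point. Ours, at B3LYP-D3(BJ)/def2-SVP on the set's geometries, are the bond orders (Wiberg, IAO basis), the IAO charges and any energy named at that level. The set lists the step the other way round, so the barrier at the set's level is counted from the set's energies of the saddle point and of the side told here as the reactant.

The bond that breaks comes up to begin with. The optimised ester has a C2-O3 distance of 1.38 Å in the reactant, and the saddle point has a C2-O3 distance of 1.89 Å at the transition state. On that stretched bond, the forecast of 1.95 Å for C2-O3 was 0.06 Å too long, which counts as a hit. Next is the new carbon-carbon contact, for which the saddle-point geometry shows a C2-C5 distance of 2.19 Å; the finished bond appears as a C2-C5 distance of 1.55 Å in the product. The blind forecast of 2.20 Å for C2-C5 at the transition state was 0.01 Å too long, which counts as a hit. The vibrational analysis of this structure returns a single imaginary frequency of 605i cm-1.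

Lengths are one gauge, bond orders another. Around the ring of four atoms the calculation finds a C2-O3 bond order of 0.41 at the transition state and a C2-C5 bond order of 0.35. The two bonds that only change their order show a C5-C6 bond order of 1.38 and a C6-O3 bond order of 1.44. As shares of each bond's whole change: C2-O3 has made 62% of its change in bond order, and C2-C5 has made 36% of its change in bond order. C2-O3 is further along than C2-C5 at the transition state. By these shares, making and breaking stand further apart than the like stages that the forecaster expected. Putting the two shares side by side, on average the two forming and breaking bonds stand at 49% of their change in bond order at the transition state. As for where the saddle point stands between the two sides, the blind forecast that the transition state would be central holds: the transition state is central.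

The charges give a further look at the three atoms that trade partners. The acetyl carbon carries a charge of 0.52 e on C2 in the reactant and a charge of 0.47 e on C2 at the transition state. The methylene end has a charge of -0.34 e on C5 in the reactant and a charge of -0.46 e on C5 at the transition state. For the ester oxygen the values are a charge of -0.32 e on O3 in the reactant and a charge of -0.42 e on O3 at the transition state.

Now the energies, which a chemist planning to use such a shift wants to see at the end of the reading. Between vinyl ester and keto aldehyde the computed balance is a reaction energy of -1.0 kcal/mol. The way back has a reverse barrier of 45.2 kcal/mol above the product. In the forward direction the shift has a barrier above the reactant that comes to 44.2 kcal/mol. Regarding this height, the blind forecast of 52.0 kcal/mol for the barrier was 7.8 kcal/mol too high.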